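How high is the barrier for this motion? We turn to the drawing. Here is the molecule: `c1cc(O)ccc1/C=C1\SC(N(C1=O)[CH2:2][C:4]([NH:1][c:6]1[c:5](CC)cccc1)=[O:3])=O`. We read the moving part off it: C4-N1 joins the carbonyl carbon C4 to N1, and N1 also carries H1 and, through C6, an aromatic ring with an ethyl group on C5. On the other side of C4, the methylene C2 leads to the nitrogen of an imide ring that holds sulfur and bears a phenol arm through an exocyclic alkene. What happens here is a rotation around the carbon-nitrogen bond in an N-aryl amide. At the outset H1 stands on the side of O3, and at the finish C6 does. The neural network potential OrbMol v2 gave energies and coordinates.

The blind forecast came from a forecaster who saw the drawing, the type of step and a note on the start, and no number. The forecaster took the start for the less favoured cis arrangement of a secondary amide, and the end for the usual trans form, where H1 could also reach an imide carbonyl and bring the end below the start. The climb therefore began from the higher-energy side and was judged smaller than the usual amide value. Turning about the axis broke the overlap between the nitrogen lone pair and the carbonyl, and several things altered that cost: the aryl ring competed weakly for the lone pair, the ortho ethyl group limited that competition by turning the ring out of plane while adding strain to the start, and the electron-withdrawing imide made C4 more electrophilic and raised the cost a little. These effects were taken to cancel in part. At the transition state, N1 was pictured as pyramidalising with nothing around the molecule to support it, while the axis lost its partial double-bond character and approached a single bond. On those grounds, the forecaster committed to one figure for the climb and one for the axis.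

Counting starts at the starting form, with gas-phase electronic energy. The calculation gives us a climb of 13.6 kcal/mol to the saddle point. The barrier is that of a single initial conformer. The end lies at 0.8 kcal/mol against the start, which counts as level. For the barrier the guess stood at 13.0 kcal/mol, 0.6 kcal/mol too low.

We follow the swing next. The dihedral angle O3-C4-N1-H1 goes from about 0° at the outset to 72° at the top and to about -165° at the finish. The dihedral angle O3-C4-N1-C6 moves from about -165° through -58° at the top to about -10°. At the top H1 and C6 straddle the carbonyl plane and lean toward O3. Just one of the two paths over the top was computed.

Now we turn to the bonds. At the outset C4-N1 is 1.36 Å, at the top 1.44 Å, at the finish 1.36 Å. C4-O3 moves from 1.21 Å at the outset to 1.20 Å at the top and to 1.21 Å at the finish. At the outset C4-C2 is 1.53 Å, at the top 1.51 Å, at the finish 1.53 Å. For the axis at the transition state the guess, 1.44 Å, equals what was computed. At the top the total of the bond angles around N1 comes to about 340°; it is 359° at the outset and 355° at the finish. The group joined through C6-N1 turns as well. The twist about C6-N1 (zero when flat) is about 55° at the outset, about 30° at the top and about 70° at the finish. OrbMol v2 was fitted to ωB97M-V with def2-TZVPD.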